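`[CH2:8]=[O+:5][O-:6].C1CC1[CH:9]=[CH2:1]>>C1CC1[C@H:9]1[O:6][O:5][CH2:8][CH2:1]1`

`[CH2:8]=[O+:5][O-:6].Clc1cccc([CH:9]=[CH2:1])c1>>Clc1cccc([C@@H:9]2[O:6][O:5][CH2:8][CH2:1]2)c1`

The two reactions shown share their class: either one, taken from left to right as drawn, is a 1,3-dipolar cycloaddition of a carbonyl oxide to an alkene.

Both the cyclopropyl member and the 3-chlorophenyl member start from the same carbonyl oxide, `[CH2:8]=[O+:5][O-:6]`, in which the methylene carbon C8 is double-bonded to the central oxygen O5, which carries a positive formal charge, and O5 is bonded to the terminal oxygen O6, which carries a negative one. The partner on the left-hand side is in each case an alkene with a double bond between C9 and the terminal methylene carbon C1: `[CH2:1]=[CH:9]C1CC1` in the cyclopropyl member, `[CH2:1]=[CH:9]c1cccc(Cl)c1` in the 3-chlorophenyl member. On the right-hand side stands one neutral molecule, `[CH2:8]1[CH2:1][C@@H:9](C2CC2)[O:6][O:5]1` in the cyclopropyl member and `Clc1cccc([C@H:9]2[CH2:1][CH2:8][O:5][O:6]2)c1` in the 3-chlorophenyl member, with a five-membered ring of the atoms C9, O6, O5, C8 and C1. Two bonds are new there: C8-C1 forms and O6-C9 forms. C8-O5 drops to a single bond, and C1-C9 drops to a single bond. The one group that is changed is the substituent on C9: a cyclopropyl group in the cyclopropyl member, a 3-chlorophenyl group in the 3-chlorophenyl member. On both sides of each reaction it sits directly on C9, an atom whose bonds change.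

What is compared throughout is the reaction energy at B3LYP-D3(BJ)/def2-SVP in the gas phase; the four numbers rest on the structures optimised at B3LYP-D3(BJ)/def2-SVP, on which the harmonic frequencies are computed at the same level; right-hand side less left-hand side, taken between the separate, relaxed molecules of the two sides: that is either member's reaction energy; which member has the lower, that is the more negative, reaction energy is said only for differences above 1.0 kcal/mol; the zero-point-corrected energy of a molecule is its electronic energy together with what its harmonic vibrations hold at absolute zero.

The reaction energies in electronic energy are -68.2 kcal/mol (the cyclopropyl member) and -65.9 kcal/mol (the 3-chlorophenyl member), so that the cyclopropyl member lies 2.3 kcal/mol lower.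

The cyclopropyl member has a reaction energy of -62.7 kcal/mol in the zero-point-corrected energy, the 3-chlorophenyl member one of -60.8 kcal/mol, so that the cyclopropyl member lies 1.9 kcal/mol lower.

The difference, the 3-chlorophenyl member's reaction energy less the cyclopropyl member's, is itself a reaction energy: that of a formal exchange, the 3-chlorophenyl member's reaction run forwards and the cyclopropyl member's run backwards.

On going from electronic energy to the zero-point-corrected energy the reaction energy of the cyclopropyl member shifts by +5.5 kcal/mol, the one of the 3-chlorophenyl member by +5.1 kcal/mol: the difference goes from +2.3 kcal/mol to +1.9 kcal/mol, a change of 0.4 kcal/mol.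

In this class, where 196 pairs of 175 reactions are counted, this change of the kind of energy shifts a reaction energy by 5.2 kcal/mol and the difference within a pair by 0.2 kcal/mol, median sizes; in eight pairs out of ten the difference changes by at most 0.4 kcal/mol; ranking is possible in electronic energy for 136 pairs: in the zero-point-corrected energy the ranking comes out the same in 130, opposite in none, too close to call in 6; the pairs counted for the class include this pair.

On a further pair from this class, estimate the difference in the zero-point-corrected energy by the one in electronic energy; eight times out of ten the two lie within 0.4 kcal/mol; in 130 of the 136 ranked pairs the lower member stays the same; a difference changes by 0.2 kcal/mol in the median, a reaction energy on its own shifts by 5.2 kcal/mol: at least twice as much; agreement between the two settings is counted; the accuracy of the harmonic treatment is a separate matter.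

The rule, applied to this pair, misses by 0.4 kcal/mol, within the 0.4 kcal/mol allowed; in electronic energy as in the zero-point-corrected energy, the lower reaction energy belongs to the cyclopropyl member.

How often such an estimate holds was counted on some computed cases of the class; for further cases it may hold less often.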